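Notes on one step: `CO[C:7]([CH:5]=[CH2:8])=[CH2:6].c1cncc(C[CH:4]=[O:1])c1>>CO[C:7]1=[CH:5][CH2:8][C@@H:4](Cc2cccnc2)[O:1][CH2:6]1`. The forecaster pictured the four-carbon unit of the methoxy diene closing onto the carbonyl of the aldehyde. As drawn, from left to right, this step is a hetero-Diels-Alder reaction of a diene with a heterodienophile. Partner A is `[CH2:8]=[CH:5][C:7](=[CH2:6])OC`, which bears C5, C6, C7 and C8, and partner B is `[O:1]=[CH:4]Cc1cccnc1`, which bears O1 and C4.

Reading the drawing before anything else. C7 carries the methoxy group, C4 is the aldehyde carbon, and a methylene links C4 to the pyridine ring. C6 and C8 are the two ends of the diene, and C4 and O1 are the two atoms of the carbonyl. C8-C4 and C6-O1 are the two new bonds. C8-C5, C7-C6 and C4-O1 each drop to a single bond, and C5-C7 rises to a double bond. The product is a six-membered ring of O1, C4, C8, C5, C7 and C6 with the methoxy group still on C7.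

The forecaster reasoned that the methoxy group raises the occupied orbital of partner A and makes it the nucleophile. The forecaster judged the carbonyl carbon to be the electrophilic end of partner B. The forecaster expected a concerted but polar step that would be quite asynchronous. C8-C4 should be distinctly further along than C6-O1, and C6-O1 should be only weakly engaged. The forecaster expected a short carbon-carbon distance and a clearly longer carbon-oxygen distance. The forecaster concluded that the transition state as a whole would be central. The forecaster reasoned that an aliphatic aldehyde is a weak dienophile, and that no acid polarizes the carbonyl here. The pyridylmethyl group should act as an ordinary alkyl substituent and should neither activate nor deactivate strongly. The methoxy group should bring the barrier down only modestly.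

On to the calculation. The setting, unless another is named: electronic energy with zero-point energy, ωB97M-V/def2-TZVP//B3LYP-D3(BJ)/def2-SVP, the gas phase, with a barrier measured from the separated molecules. Two numbers for the climb come out. One is a 19.2 kcal/mol barrier above the separated molecules, in electronic energy at B3LYP-D3(BJ)/def2-SVP in the gas phase. The one to weigh is a 29.7 kcal/mol barrier above the separated molecules, in electronic energy with zero-point energy at ωB97M-V/def2-TZVP//B3LYP-D3(BJ)/def2-SVP in the gas phase. The blind forecast of 24.0 kcal/mol for the barrier in electronic energy with zero-point energy above the separated molecules at ωB97M-V/def2-TZVP//B3LYP-D3(BJ)/def2-SVP in the gas phase proved 5.7 kcal/mol too low.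

What goes into that climb? Each partner pays for its shape. Partner A needs 27.4 kcal/mol of electronic energy to distort partner A into its transition-state shape at B3LYP-D3(BJ)/def2-SVP in the gas phase. Partner B needs 18.6 kcal/mol of electronic energy to distort partner B into its transition-state shape at B3LYP-D3(BJ)/def2-SVP in the gas phase. Against those costs stands an electronic interaction energy of -26.7 kcal/mol between the two distorted partners at the transition state at B3LYP-D3(BJ)/def2-SVP in the gas phase. On the orbital side, the gap from the HOMO of partner A to the LUMO of partner B at B3LYP-D3(BJ)/def2-SVP, 5.0 eV, is smaller than the gap from the HOMO of partner B to the LUMO of partner A at B3LYP-D3(BJ)/def2-SVP, 6.2 eV. The levels behind the first gap are the HOMO of partner A at -6.0 eV at B3LYP-D3(BJ)/def2-SVP and the LUMO of partner B at -1.0 eV at B3LYP-D3(BJ)/def2-SVP.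

Now the geometry at the saddle point. It has a single imaginary frequency of 587i cm-1. Of the stretching of the two forming bonds in the imaginary mode, C8-C4 makes up 74%, and of the stretching of the two forming bonds in the imaginary mode, C6-O1 makes up 26%. Take the new carbon-carbon bond between the aldehyde carbon and the diene end. The optimised structure has a C8-C4 distance of 1.92 Å at the transition state. The forecast of 2.05 Å for C8-C4 proved 0.13 Å too long, which counts as a hit. The new carbon-oxygen bond comes next in these notes. Here the saddle point has a C6-O1 distance of 2.13 Å. The forecast of 2.40 Å for C6-O1 proved 0.27 Å too long. For scale, the calculation has a C8-C4 distance of 1.54 Å at the product end of the path and a C6-O1 distance of 1.42 Å.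

How far have the bonds come by the saddle point? Bond orders are Wiberg bond orders in the IAO basis and charges are IAO charges, at B3LYP-D3(BJ)/def2-SVP. The two new bonds show a bond order of 0.54 for C8-C4 at the transition state and a bond order of 0.32 for C6-O1. On the diene side the chain shows a bond order of 1.34 for C5-C7, a bond order of 1.37 for C8-C5 and a bond order of 1.43 for C7-C6. The carbonyl shows a bond order of 1.41 for C4-O1.

Charge moves as well. Partner A has given up 0.24 e of charge at the transition state, and partner B has taken up 0.24 e of charge at the transition state. Atom by atom, C6 has a charge of -0.38 e on C6 at the reactant end of the path and a charge of -0.21 e on C6 at the transition state. O1 has a charge of -0.38 e on O1 at the reactant end of the path and a charge of -0.47 e on O1 at the transition state.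

The last question is progress. C8-C4 has made 54% of its change in bond order, and C6-O1 has made 33% of its change in bond order. On average the two forming bonds stand at 43% of their change in bond order. As for the overall look of the saddle point, the blind forecast that the transition state would be central holds: the transition state is central.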